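`Cl[C:4]#[N+:9][O-:1].FC(F)(F)[N:3]=[CH2:8]>>FC(F)(F)[N:3]1[C:4](Cl)=[N:9][O:1][CH2:8]1`

`Cl[C:4]#[N+:9][O-:1].N#CC[N:3]=[CH2:8]>>N#CC[N:3]1[C:4](Cl)=[N:9][O:1][CH2:8]1`

One class holds both reactions shown: taken from left to right as drawn, either one is a 1,3-dipolar cycloaddition of a nitrile oxide to an imine.

Both reactions start from the same small building block, the chloro nitrile oxide `[O-][N+]#CCl`, and in both it meets an imine with a bare methylene end at C8. The left-hand side is two molecules in each case, and the right-hand side is one. In the trifluoromethyl member the imine is `C=NC(F)(F)F` and the product is `FC(F)(F)N1CON=C1Cl`; in the cyanomethyl member the imine is `C=NCC#N` and the product is `N#CCN1CON=C1Cl`.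

Each product is a ring of five atoms: N3, C4, N9, O1 and C8, in that order around the ring. The right-hand side has two bonds that the left-hand side lacks: C4-N3 forms, and O1-C8 forms. No bond is gone altogether, but N3-C8 drops to a single bond, and C4-N9, drawn triple on the left, is drawn double on the right. The plus charge on N9 and the minus charge on O1 are gone on the right, where the ring is neutral.

The one group that changes from member to member sits directly on N3, an atom whose bonds change, on both sides of the arrow. In the trifluoromethyl member, the carbon bonded to N3 carries three fluorines. In the cyanomethyl member, N3 is bonded to a methylene carbon, and that carbon carries the cyano group.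

Two reaction energies within 1.0 kcal/mol of each other are too close to call; otherwise the more negative one is named as the lower; the structures of reactants and products were optimised once, at B3LYP-D3(BJ)/def2-SVP, and both levels use them; either member's reaction energy is a difference between the separate, relaxed molecules of the two sides: right-hand side less left-hand side; what is compared throughout is the electronic reaction energy in the gas phase.

The trifluoromethyl member's reaction energy at B3LYP-D3(BJ)/def2-SVP amounts to -45.7 kcal/mol, the cyanomethyl member's to -47.6 kcal/mol: a difference of 1.9 kcal/mol, and the cyanomethyl member lies lower.

At ωB97M-V/def2-TZVP the trifluoromethyl member shows a reaction energy of -51.2 kcal/mol, the cyanomethyl member one of -52.6 kcal/mol; the difference comes to 1.4 kcal/mol, and the lower value belongs to the cyanomethyl member.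

Subtracting the trifluoromethyl member's reaction energy from the cyanomethyl member's gives the energy of a formal exchange: the cyanomethyl member's reaction forwards, the trifluoromethyl member's backwards.

On going from B3LYP-D3(BJ)/def2-SVP to ωB97M-V/def2-TZVP the reaction energy of the trifluoromethyl member shifts by -5.5 kcal/mol, the one of the cyanomethyl member by -5.0 kcal/mol; that takes the difference from -1.9 kcal/mol to -1.4 kcal/mol: a change of 0.5 kcal/mol.

The count for this class covers 81 pairs built from 67 reactions: a pair's difference changes by a median of 0.7 kcal/mol, against 4.7 kcal/mol for a reaction energy alone, both as sizes; in eight pairs out of ten the change is 1.3 kcal/mol or less; a lower member can be named at B3LYP-D3(BJ)/def2-SVP in 67 pairs: at ωB97M-V/def2-TZVP the same member is lower in 59, the other in none, and the call is too close in 8; this pair was itself counted for the class.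

On a further pair from this class, take the difference at ωB97M-V/def2-TZVP to be its value at B3LYP-D3(BJ)/def2-SVP: within 1.3 kcal/mol of that value eight times out of ten; of the 67 ranked pairs the ranking survives in 59; a difference changes by 0.7 kcal/mol in the median, a reaction energy on its own shifts by 4.7 kcal/mol: at least twice as much; what is measured is the change of level, not the error of either level.

In this pair the difference changes by 0.5 kcal/mol, within the rule's 1.3 kcal/mol; the ranking is the same both times: the cyanomethyl member lies lower at B3LYP-D3(BJ)/def2-SVP and at ωB97M-V/def2-TZVP.

How often such an estimate holds was counted on some computed cases of the class; for further cases it may hold less often.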